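`O=[C:2]1[CH2:7][CH2:1][C@@H:3]1c1ncco1`

C7-C1 breaks and C3-C2 breaks, while C7-C2 rises to a double bond and C1-C3 rises to a double bond. The whole change is written `O=[C:2]1[CH2:7][CH2:1][C@@H:3]1c1ncco1>>O=[C:2]=[CH2:7].c1coc([CH:3]=[CH2:1])n1`. One molecule goes in and two come out. The reactant, `O=C1CC[C@@H]1c1ncco1`, is a ketone whose carbonyl carbon belongs to a saturated four-membered carbocycle, and that ring carries one substituent, a five-membered oxazole ring. With its labels the reactant reads `O=[C:2]1[CH2:7][CH2:1][C@@H:3]1c1ncco1`. Going round the ring, the atoms run C2, C7, C1, C3 and back to C2. C2 is the carbonyl carbon and holds the ketone oxygen. C7 and C1 are plain methylene groups, each with two hydrogens and no substituent. C3 stands directly next to the carbonyl carbon; it carries one hydrogen and the oxazole ring, and it is the one stereocentre of the molecule as drawn. The oxazole is attached through its carbon between the ring nitrogen and the ring oxygen. The two ring bonds that are cut share no atom, and each of the four ring carbons loses exactly one ring neighbour.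

One product is ketene, `[CH2:7]=[C:2]=O`, built from C2, its oxygen and C7. It is unsubstituted, and C7 keeps its two hydrogens as the methylene end. The other product is `[CH2:1]=[CH:3]c1ncco1`, an oxazole ring bearing a vinyl group, and this vinyl group consists of C3 and C1. C1 is its methylene end. C3 keeps its hydrogen and stays attached to the oxazole ring, and as drawn it is a stereocentre no longer. The atoms of the oxazole ring are untouched in the drawn change, and the whole substituent ends up in this second product.

As drawn, this reaction is a [2+2] cycloreversion of a cyclobutanone to a ketene and an alkene; a card of that class is counted over 32 such reactions that we have computed ourselves, each with a path that joins its two ends; all of them start from a 2-substituted cyclobutanone or a 3-substituted cyclobutanone. At ωB97M-V/def2-TZVP//B3LYP-D3(BJ)/def2-SVP in the gas phase, all energies are electronic; a barrier counts from the minimum at the reactant end of the path. From 49.3 kcal/mol to 58.6 kcal/mol run the middle eight tenths of the card's barriers; the median of all is 55.2 kcal/mol. How far such an estimate carries, the members show: left out in turn and given the median of the others, they are missed by 3.6 kcal/mol on the mean; for 41% of them the estimate lies within two kcal/mol. For this reaction the estimate, the median of the other members, is 55.3 kcal/mol. Its calculated barrier is 53.6 kcal/mol. Among the card's barriers this one lies inside the span that holds eight of ten. The estimate came out 1.7 kcal/mol too high, a miss smaller than the card's mean error of 3.6 kcal/mol. At the saddle point, for C7-C1 the card's middle eight tenths run from 2.46 Å to 2.65 Å, the card's estimate is 2.58 Å, the calculated length 2.33 Å; for C3-C2 the card's middle eight tenths run from 1.68 Å to 1.81 Å, the card's estimate is 1.73 Å, the calculated length 1.90 Å. Judged by how far the bond changes have come, the transition state is central.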